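`CO[CH2:6][C@@H:7](C#N)[O:5][CH:3]=[O:2]`

The reacting atoms begin on two neighbouring carbons and the ester group attached to one of them. C7 bears the cyano group and the ester oxygen O5. O5 is joined to the formyl carbon C3, which carries the carbonyl oxygen O2. C6, next to C7, bears the methoxy group and the hydrogen H6. The reaction as drawn is `CO[CH2:6][C@@H:7](C#N)[O:5][CH:3]=[O:2]>>CO/[CH:6]=[CH:7]/C#N.[O:5]=[CH:3][OH:2]`. The step drawn here, read from left to right, is an ester pyrolysis (syn elimination of an acid from a carboxylic or carbonic ester).

Reading across the arrow, two bonds break and one forms: C6-H6 and C7-O5 break, and O2-H6 forms. C6-C7 rises to a double bond, O5-C3 rises to a double bond, and C3-O2 drops to a single bond. The products are `CO/C=C/C#N`, with the methoxy and cyano groups on the new double bond, and `O=CO`. The saddle point and the minima on both sides were optimised at B3LYP-D3(BJ)/def2-SVP in gas phase, and at that saddle point the reacting atoms form a ring of six atoms. Every other level discussed here is a single point on those geometries.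

Two questions stay open. How high is the barrier at each level? And how many kilocalories separate each barrier from the one at the level of the geometries? For the energies, what follows is electronic energy at B3LYP-D3(BJ)/def2-SVP in the gas phase, with each barrier counted from the reactant at its lowest located minimum, wherever nothing else is named. The reference case for this saddle point is a barrier that comes to 49.3 kcal/mol above the reactant at its lowest located minimum, in electronic energy at B3LYP-D3(BJ)/def2-SVP in the gas phase. The first single point brings a barrier that comes to 51.6 kcal/mol above the reactant at its lowest located minimum, in electronic energy at B3LYP-D3(BJ)/6-31G(d)//B3LYP-D3(BJ)/def2-SVP in the gas phase. Next comes a barrier that comes to 51.8 kcal/mol above the reactant at its lowest located minimum, in electronic energy at PBE0-D3(BJ)/def2-SVP//B3LYP-D3(BJ)/def2-SVP in the gas phase. A further single point yields a barrier that comes to 58.2 kcal/mol above the reactant at its lowest located minimum, in electronic energy at M06-2X/6-311+G(d,p)//B3LYP-D3(BJ)/def2-SVP in the gas phase. Another gives a barrier that comes to 54.5 kcal/mol above the reactant at its lowest located minimum, in electronic energy at ωB97X-D/6-311+G(d,p)//B3LYP-D3(BJ)/def2-SVP in the gas phase. The set closes with a barrier that comes to 55.5 kcal/mol above the reactant at its lowest located minimum, in electronic energy at ωB97M-V/def2-TZVP//B3LYP-D3(BJ)/def2-SVP in the gas phase.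

What does each level give for the two sides of the reaction? Taking the levels in the same order, the step from `COC[C@@H](C#N)OC=O` to its two products has a reaction energy of 5.2 kcal/mol between the separate, relaxed molecules of the two sides, in electronic energy at B3LYP-D3(BJ)/def2-SVP in the gas phase. Next comes a reaction energy of 8.4 kcal/mol between the separate, relaxed molecules of the two sides, in electronic energy at B3LYP-D3(BJ)/6-31G(d)//B3LYP-D3(BJ)/def2-SVP in the gas phase, and then a reaction energy of 7.5 kcal/mol between the separate, relaxed molecules of the two sides, in electronic energy at PBE0-D3(BJ)/def2-SVP//B3LYP-D3(BJ)/def2-SVP in the gas phase. The remaining three are a reaction energy of 4.8 kcal/mol between the separate, relaxed molecules of the two sides, in electronic energy at M06-2X/6-311+G(d,p)//B3LYP-D3(BJ)/def2-SVP in the gas phase, a reaction energy of 3.0 kcal/mol between the separate, relaxed molecules of the two sides, in electronic energy at ωB97X-D/6-311+G(d,p)//B3LYP-D3(BJ)/def2-SVP in the gas phase and a reaction energy of 4.4 kcal/mol between the separate, relaxed molecules of the two sides, in electronic energy at ωB97M-V/def2-TZVP//B3LYP-D3(BJ)/def2-SVP in the gas phase.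

That leaves the distance between each single-point barrier and the reference case, level by level. For the first single point, going from B3LYP-D3(BJ)/def2-SVP to B3LYP-D3(BJ)/6-31G(d)//B3LYP-D3(BJ)/def2-SVP, in electronic energy in the gas phase, raises the barrier, counted from the reactant at its lowest located minimum, by 2.3 kcal/mol. For the second, going from B3LYP-D3(BJ)/def2-SVP to PBE0-D3(BJ)/def2-SVP//B3LYP-D3(BJ)/def2-SVP, in electronic energy in the gas phase, raises the barrier, counted from the reactant at its lowest located minimum, by 2.5 kcal/mol. Then, going from B3LYP-D3(BJ)/def2-SVP to M06-2X/6-311+G(d,p)//B3LYP-D3(BJ)/def2-SVP, in electronic energy in the gas phase, raises the barrier, counted from the reactant at its lowest located minimum, by 8.9 kcal/mol. For the fourth single point, going from B3LYP-D3(BJ)/def2-SVP to ωB97X-D/6-311+G(d,p)//B3LYP-D3(BJ)/def2-SVP, in electronic energy in the gas phase, raises the barrier, counted from the reactant at its lowest located minimum, by 5.2 kcal/mol. And for the fifth, going from B3LYP-D3(BJ)/def2-SVP to ωB97M-V/def2-TZVP//B3LYP-D3(BJ)/def2-SVP, in electronic energy in the gas phase, raises the barrier, counted from the reactant at its lowest located minimum, by 6.2 kcal/mol.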